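Start with the groups: in `CC(=O)[N-:3][N+:1](C)=[CH2:2].CO[C:7](C)=[CH2:4]>>CO[C@:7]1(C)[CH2:2][N:1](C)[N:3](C(C)=O)[CH2:4]1` the left-hand molecule has an acetyl group on N3, which carries the formal negative charge, and a methyl group on N1, which carries the formal positive charge and is double-bonded to the methylene carbon C2. Its partner on that side is an alkene with a methylene end, C4, while the other alkene carbon, C7, bears a methoxy group and a methyl group.

The step drawn here, read from left to right, is a 1,3-dipolar cycloaddition of an azomethine imine to an alkene.

The azomethine imine brings the chain C2, N1 and N3 to the step, and the alkene brings C7 and C4. On the product side, C2-C7 is a new bond and N3-C4 is a new bond. The double bond C2-N1 drops to a single bond, and the double bond C7-C4 drops to a single bond. The formal charges on N1 and N3 are gone from the drawing. The product is a saturated five-membered ring with two neighbouring nitrogens. In it, C2 stands between N1 and C7, and C4 stands between N3 and C7. C7 is drawn as a stereocentre with one configuration, bonded to the methoxy oxygen, the methyl carbon, C2 and C4.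

By reaction energy is meant the difference between the separate, relaxed molecules of the two sides; electronic energies in the gas phase are used throughout; one set of geometries, optimised at B3LYP-D3(BJ)/def2-SVP, serves both levels.

At B3LYP-D3(BJ)/def2-SVP this step's reaction energy is -40.8 kcal/mol; at B3LYP-D3(BJ)/def2-TZVP it is -32.3 kcal/mol: a shift of +8.5 kcal/mol.

Over 238 counted steps of this class, the median shift is +8.8 kcal/mol and eight of ten fall between +8.0 kcal/mol and +10.1 kcal/mol; this step, one of those counted, lies inside that span.

On a further step of the class, add 8.8 kcal/mol to the value at B3LYP-D3(BJ)/def2-SVP, and the result estimates that step's reaction energy at B3LYP-D3(BJ)/def2-TZVP, allowing 1.3 kcal/mol (how far that span reaches from its median); the margin tells how well the one level can stand in for the other in this class, not how accurate either is.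

On this step: -40.8 kcal/mol plus 8.8 kcal/mol gives -32.0 kcal/mol, where B3LYP-D3(BJ)/def2-TZVP gives -32.3 kcal/mol; the two values lie 0.3 kcal/mol apart, inside the margin.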